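`FC(F)(F)c1ccc([C:7]#[CH:8])cc1.Cl[B:5](Cl)[Cl:9]>>FC(F)(F)c1ccc(/[C:7](=[CH:8]/[B:5](Cl)Cl)[Cl:9])cc1`

`FC(F)(F)[C:7]#[CH:8].Cl[B:5](Cl)[Cl:9]>>FC(F)(F)/[C:7](=[CH:8]/[B:5](Cl)Cl)[Cl:9]`

Read from left to right, both reactions drawn here are of one class: each is a haloboration of an alkyne, boron and the halogen adding to one side over four centres.

The 4-(trifluoromethyl)phenyl member and the trifluoromethyl member share one partner, boron trichloride, a neutral molecule in which B5 bears three chlorine atoms, one of them Cl9. The second partner in each is a terminal alkyne, whose end carbon C8 bears hydrogen and whose inner carbon C7 bears the varied group. The bond changes are the same in both members. C8-B5 forms, joining boron to the end carbon of the alkyne. C7-Cl9 forms, joining chlorine to the inner carbon. B5-Cl9 breaks, which takes that chlorine off boron. C8-C7, a triple bond in the alkyne, is a double bond in the product. The one group that is changed stands on C7, an atom that gains a bond. In the trifluoromethyl member it is a trifluoromethyl group, whose carbon is bonded directly to C7. In the 4-(trifluoromethyl)phenyl member it is a benzene ring bonded to C7, with a trifluoromethyl group on the ring carbon para to that attachment. Each product is an alkene: C7 bears Cl9 and the varied group, and C8 bears hydrogen and B5, which keeps two chlorine atoms. In both products, B5 and Cl9 stand on the same side of the C8-C7 double bond.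

The level and the medium stay the same throughout: B3LYP-D3(BJ)/def2-SVP, in the gas phase; both members' barriers are counted from the separated molecules; both kinds of energy are computed on one set of geometries, optimised at B3LYP-D3(BJ)/def2-SVP, with the harmonic frequencies from there; which barrier is the lower is said only for gaps over 1.0 kcal/mol; a free energy here means 298.15 K and an ideal gas at 1 atm for every molecule; two freely moving molecules have become one body at the saddle point, which trades translation and rotation for vibration, and the free energy counts this trade where the electronic energy does not.

In electronic energy, the 4-(trifluoromethyl)phenyl member has a barrier of 9.2 kcal/mol and the trifluoromethyl member one of 19.8 kcal/mol, a gap of 10.6 kcal/mol with the 4-(trifluoromethyl)phenyl member as the lower.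

In free energy one finds a barrier of 21.0 kcal/mol for the 4-(trifluoromethyl)phenyl member and of 30.9 kcal/mol for the trifluoromethyl member; the 4-(trifluoromethyl)phenyl member's is the lower by 9.9 kcal/mol.

From electronic energy to free energy the 4-(trifluoromethyl)phenyl member's barrier moves by +11.8 kcal/mol and the trifluoromethyl member's by +11.1 kcal/mol; the gap between the two, counted as the trifluoromethyl member's barrier less the 4-(trifluoromethyl)phenyl member's, changes from +10.6 kcal/mol to +9.9 kcal/mol, by 0.7 kcal/mol.

Across 35 counted pairs of 39 reactions in this class, a gap moves by 0.5 kcal/mol in the median where a barrier moves by 12.2 kcal/mol (sizes alone), and by 1.0 kcal/mol or less in eight pairs of ten; counted over the 30 pairs whose gap is called in electronic energy: the same order in free energy in 29, the other order in none, too close to call in 1; the count takes in this pair too.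

Should a further pair of this class come up, the gap in free energy is estimated as the gap in electronic energy, plus or minus 1.0 kcal/mol in eight cases of ten; the barriers themselves move at least twice as far: 12.2 kcal/mol in the median against 0.5 kcal/mol; none of these numbers says how accurate the harmonic treatment is.

With 0.7 kcal/mol, the move of this pair's gap lies within the allowance of 1.0 kcal/mol; the order of the two holds, with the 4-(trifluoromethyl)phenyl member the lower in electronic energy as in free energy.

How often such an estimate holds was counted on some computed cases of the class; for further cases it may hold less often.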